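A: Here is the step as drawn: `C/[N:6]=[C:7](C)/[CH:3]=[C:4](/c1cc(F)cc(F)c1)[CH3:9]>>C[NH:6]/[C:7](C)=[CH:3]\[C:4](c1cc(F)cc(F)c1)=[CH2:9]`. Start with the groups. N6 carries a methyl group and a double bond to C7. C7 carries a second methyl group and is joined to C3, and C3 has a double bond to C4. C4 bears the difluorophenyl ring and the methyl carbon C9, which holds H9.

B: Which bonds must change, reading from left to right?

A: H9-C9 breaks and H9-N6 forms. C9-C4 rises to a double bond, and C3-C7 rises to a double bond. C4-C3 drops to a single bond, and C7-N6 drops to a single bond.

B: And what is this step called?

A: The step drawn here, read from left to right, is a [1,5] sigmatropic shift of hydrogen from a methyl group, cis to the imine carbon and facing the lone pair of nitrogen, to the nitrogen of a 1-azadiene, giving a dienamine.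

B: Where do the structures come from?

A: The saddle point and the minima on both sides were optimised at B3LYP-D3(BJ)/def2-SVP; every other level is a single point on those geometries.

B: Then three questions. How high is the barrier at the level of the geometry? What do the single points give for the same saddle point? And how far does each stand from the first value?

A: Energies are given in electronic energy at B3LYP-D3(BJ)/def2-SVP in the gas phase and a barrier is counted from the reactant at its lowest located minimum, unless something else is named. The step has a 23.2 kcal/mol barrier above the reactant at its lowest located minimum, in electronic energy at B3LYP-D3(BJ)/def2-SVP in the gas phase.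

B: What does M06-2X/def2-TZVP give on those geometries?

A: The same saddle point comes out with a 26.8 kcal/mol barrier above the reactant at its lowest located minimum, in electronic energy at M06-2X/def2-TZVP//B3LYP-D3(BJ)/def2-SVP in the gas phase.

B: And ωB97X-D/def2-SVP?

A: That single point has a 24.7 kcal/mol barrier above the reactant at its lowest located minimum, in electronic energy at ωB97X-D/def2-SVP//B3LYP-D3(BJ)/def2-SVP in the gas phase.

B: Now the two ends of the step. How do reactant and product stand to each other?

A: Starting with the geometry's own level, the step carries a reaction energy of 0.0 kcal/mol between the reactant and the product, each at its lowest located minimum, in electronic energy at B3LYP-D3(BJ)/def2-SVP in the gas phase. Next stands a reaction energy of 0.1 kcal/mol between the reactant and the product, each at its lowest located minimum, in electronic energy at M06-2X/def2-TZVP//B3LYP-D3(BJ)/def2-SVP in the gas phase. Then comes a reaction energy of -0.1 kcal/mol between the reactant and the product, each at its lowest located minimum, in electronic energy at ωB97X-D/def2-SVP//B3LYP-D3(BJ)/def2-SVP in the gas phase.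

B: Back to the barriers. How far apart do they stand, level by level?

A: Set against B3LYP-D3(BJ)/def2-SVP, M06-2X/def2-TZVP//B3LYP-D3(BJ)/def2-SVP raises the barrier, counted from the reactant at its lowest located minimum, by 3.6 kcal/mol; both barriers are in electronic energy in the gas phase.

B: And the other single point?

A: Set against B3LYP-D3(BJ)/def2-SVP, ωB97X-D/def2-SVP//B3LYP-D3(BJ)/def2-SVP raises the barrier, counted from the reactant at its lowest located minimum, by 1.5 kcal/mol; both barriers are in electronic energy in the gas phase.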